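How far along its path does the saddle point of the step below lie, and where does that put the step among others of its class?

At the reactant end of the path, before any bond has started to change, there is one molecule, and the step as drawn takes it to two: `C/C(c1ccncc1)=[C:4]1\[CH2:5][C:2](=O)[O:7]1>>CC(c1ccncc1)=[C:4]=[CH2:5].O=[C:2]=[O:7]`. The step drawn here, read from left to right, is a loss of carbon dioxide from a 4-alkylidene beta-lactone to an allene.

The lactone ring on the left holds four atoms. It runs C4, C5, C2, O7 and back to C4. C2 is the carbonyl carbon of the lactone: it bears an oxygen outside the ring by a double bond, and its two single bonds go to O7 and C5. C5 is a methylene carbon with two hydrogens and no other substituent. C4 bears no hydrogen: it is bonded to C5 and O7 in the ring, and a double bond joins it to an unlabelled carbon outside the ring. That outer carbon carries a methyl group and a pyridine ring, attached through the carbon para to the pyridine nitrogen. The methyl group and the pyridine ring therefore sit on no labelled atom; they stand next to C4, on its alkene partner. O7 is thus the ring oxygen of an ester and also an oxygen on an alkene carbon.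

All four ring bonds change in this step. C5-C2 breaks, which parts the carbonyl carbon from the methylene carbon. O7-C4 breaks, which parts the ring oxygen from the alkene carbon. These two bonds stand across the ring from each other. No bond forms between atoms that were apart. The other two ring bonds stay and change their order: C5-C4 rises to a double bond, and C2-O7 rises to a double bond.

On the right, C4 is the central carbon of the allene, with double bonds to C5 and to the outer carbon. C5 is now a methylene end, and the outer carbon keeps its methyl group and its pyridine ring. Nothing in the pyridine ring changes as drawn. C2 leaves with O7 and the carbonyl oxygen as carbon dioxide, a linear drawing in which C2 has a double bond to each oxygen.

At B3LYP-D3(BJ)/def2-SVP in the gas phase: electronic energies, counted from the minimum at the reactant end of the path; a bond's progress is the share made of its change in Wiberg bond order between the path's two ends. The step has a barrier of 49.7 kcal/mol and a reaction energy of -2.8 kcal/mol. The saddle point in numbers: C5-C2 1.78 Å (bond order 0.56) and O7-C4 2.21 Å (bond order 0.18). 61%: so far, on the mean, the two breaking bonds have come at the saddle point; over 39 steps of the class, computed alike, the median is 61%, and the middle eight tenths run from 60% to 63%: this step lies at that median. Of these steps the half with a reaction energy of -3.5 kcal/mol or under has its saddle points at a median of 62%, the other half at 61%: within a point of each other: in this class the two halves do not part; this step is of the less downhill half. Three classes, computed alike and ordered by their median reaction energies, each with that median and, behind it, the median of how far the bonds have come at its saddle points: a retro-Diels-Alder loss of carbon dioxide from the bicyclic adduct of a 2-pyrone and an alkyne, 247 steps: -53.1 kcal/mol, 39%; a six-electron ring closure of a dienylketene to a cyclohexa-2,4-dienone, 138 steps: -29.2 kcal/mol, 27%; this step's class, 39 steps: -3.5 kcal/mol, 61%. In 0 of every 100 steps of this step's class the bond that stands in C5-C2's place is further along at the saddle point than the one in O7-C4's, in 97 the other way round; in 3 the two are level or no call can be made; in this step O7-C4 is the further along. Within 2 points of the median of this step's class: there lie eight of ten or more of its steps, and so much a next step of the class has to allow for.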